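`C/[C:1](O)=[C:6](N)\[C:5](O)=[CH:4]/C`

The ring of four reacting atoms at the saddle point, made up of C1, C6, C5 and C4, belongs to this reaction: `C/[C:1](O)=[C:6](N)\[C:5](O)=[CH:4]/C>>C[C@@:1]1(O)[C:6](N)=[C:5](O)[C@@H:4]1C`. A carbon-carbon bond forms, a carbon-carbon single bond becomes a double bond and two carbon-carbon double bonds become single bonds: this pattern the step shares with the other members of its class, steps that start from one molecule, all from a public data set, all recomputed at one level. The sorting looks at the changing bonds and at which of them share an atom, at nothing beyond in the molecule; the members hold up to 10 non-hydrogen atoms. The reactant is an open chain of six carbon atoms with a conjugated diene at its centre, running C1, C6, C5, C4, and both of its chain ends are methyl groups. C1 bears a hydroxyl group besides its methyl group, C6 an amino group, C5 a hydroxyl group, and C4 a hydrogen atom besides its methyl group. The two outer diene carbons, C1 and C4, are joined: the new bond C1-C4 forms. C5-C6 rises to a double bond. C5-C4 drops to a single bond, and C6-C1 drops to a single bond. The product, `C[C@H:4]1[C:5](O)=[C:6](N)[C@@:1]1(C)O`, is a cyclobutene: its new four-membered carbon ring places the amino group of C6 and the hydroxyl group of C5 on the ring double bond, and C1 and C4 are now drawn as stereocentres, each with four single bonds. B3LYP-D3(BJ)/def2-SVP, gas phase, for energies, geometries and harmonic frequencies alike; in this class one molecule passes through the saddle point, and both barriers count from the minimum at the reactant end of the path. Vibrations keep half a quantum each even at absolute zero: the zero-point energy; its change on the way to the saddle point goes into the barrier. This step's barrier goes from 37.2 kcal/mol in electronic energy to 36.3 kcal/mol with zero-point energy: by -0.9 kcal/mol. Four in five of 344 counted steps of the class show a correction from -1.8 kcal/mol to -0.8 kcal/mol, median -1.3 kcal/mol; this step's correction lies inside that range. To estimate a further step of this class, take 1.3 kcal/mol off its electronic barrier and expect to be within 0.5 kcal/mol, as for at least four in five counted steps. The rule's answer for this step is 35.9 kcal/mol, the calculated barrier 36.3 kcal/mol; they part by 0.4 kcal/mol: inside the margin.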